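`COC(=O)[C:3]1=[C:8](C(=O)C(F)(F)F)[C@@H:5]2O[C@H:2]1[CH:1]=[CH:4]2`

The bonds that have to be broken are C5-C8 and C2-C3, and no two atoms that stand apart on the left are joined on the right: `COC(=O)[C:3]1=[C:8](C(=O)C(F)(F)F)[C@@H:5]2O[C@H:2]1[CH:1]=[CH:4]2>>COC(=O)[C:3]#[C:8]C(=O)C(F)(F)F.o1[cH:5][cH:4][cH:1][cH:2]1`. As drawn, from left to right, this step is a retro-Diels-Alder loss of an alkyne from a 7-oxanorbornadiene to a furan. The left side is one bicyclic molecule with two bridgehead carbons, C2 and C5. Each bridgehead bears one hydrogen and is bonded to the same oxygen atom. Two carbon bridges, each of two atoms and each drawn with a double bond, also link the bridgeheads: C1 and C4 in one, C3 and C8 in the other. C1 stands on C2 and C4 on C5, each with one hydrogen. C3 stands on C2 and bears a methyl ester group through the ester carbonyl carbon. C8 stands on C5 and bears a trifluoroacetyl group through its ketone carbon. Neither C3 nor C8 bears a hydrogen. The right side is two separate molecules. One is an open chain in which C3 and C8 are joined by a triple bond, with the methyl ester group on C3 and the trifluoroacetyl group on C8. The other is unsubstituted furan, a five-membered ring of one oxygen and four carbons, each carbon with one hydrogen; its oxygen is bonded to C2 and C5. Across the step, C3-C8 rises to a triple bond, C5-C4 and C1-C2 each rise to a double bond, and C4-C1 drops to a single bond. The comparison is of electronic energies in the gas phase; a reaction energy is the difference between the separate, relaxed molecules of the two sides; the geometries come from B3LYP-D3(BJ)/def2-SVP and stay the same at both levels. For this step the calculation gives a reaction energy of 19.1 kcal/mol at M06-2X/def2-TZVP and of 23.9 kcal/mol at ωB97M-V/def2-TZVP; that is a shift of +4.8 kcal/mol. In this class, with 242 steps counted, the shift has a median of +4.5 kcal/mol, eight of ten from +3.7 kcal/mol to +5.5 kcal/mol; among those counted, this step lies inside that span. For a further step in this class, the class's rule gives its reaction energy at ωB97M-V/def2-TZVP as the one at M06-2X/def2-TZVP plus 4.5 kcal/mol, usually to within 1.0 kcal/mol, as far as that span reaches from the median; the margin tells how well the one level can stand in for the other in this class, not how accurate either is. For this step the rule yields 19.1 kcal/mol plus 4.5 kcal/mol, that is 23.6 kcal/mol; at ωB97M-V/def2-TZVP the calculation gives 23.9 kcal/mol, 0.3 kcal/mol away, inside the margin.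

How often such an estimate holds was counted on some computed cases of the class; for further cases it may hold less often.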